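`[CH:4]#[N+:2][NH-:7].CC(C)N1C(=O)[CH:5]=[CH:9]C1=O`

C4-C5 and N7-C9 are the two bonds that have to be made in `[CH:4]#[N+:2][NH-:7].CC(C)N1C(=O)[CH:5]=[CH:9]C1=O>>CC(C)N1C(=O)[C@@H:5]2[CH:4]=[N:2][NH:7][C@@H:9]2C1=O`. As drawn, from left to right, this step is a 1,3-dipolar cycloaddition of a nitrile imine to an alkene. One reactant, `[CH:4]#[N+:2][NH-:7]`, is a chain of three heavy atoms. C4 carries one hydrogen and is triple-bonded to N2, and N2 is singly bonded to N7, which also carries one hydrogen. The formal charges lie on the two nitrogens, plus on N2 and minus on N7. The two ends of the chain, C4 and N7, each bear a hydrogen as their one substituent. The other reactant, `CC(C)N1C(=O)[CH:5]=[CH:9]C1=O`, is a maleimide: a five-membered ring of one nitrogen and four carbons, in which the nitrogen carries an isopropyl group and stands between two carbonyl groups. C5 and C9 are the two ring carbons joined by the double bond. Each of them bears one hydrogen and is bonded to a carbonyl carbon, and the isopropyl-bearing nitrogen stands two bonds away from each. The new bond C4-C5 links the carbon end of the chain to one alkene carbon, and the new bond N7-C9 links the nitrogen end to the other. These two new bonds close a second five-membered ring in the product, `CC(C)N1C(=O)[C@@H:5]2[CH:4]=[N:2][NH:7][C@@H:9]2C1=O`, made up of C4, N2, N7, C9 and C5. C5-C9 drops to a single bond, and it is the bond shared by the new ring and the imide ring. C4-N2 drops to a double bond. N2-N7 is drawn as a single bond on both sides of the reaction. All atoms of both reactants stay in the product, and N2 and N7 carry formal charges on the left side alone. In the product C5 bears a hydrogen, a carbonyl carbon, C4 and C9, while C9 bears a hydrogen, a carbonyl carbon, N7 and C5, and both carbons are drawn as stereocentres. The hydrogens on C4 and N7 stay where they were. The reacting atoms C4, N2, N7, C9 and C5 form a ring of five atoms at the saddle point. A bond's progress is the share made of its change in Wiberg bond order from end to end of the path; the energies, electronic, in the gas phase, at B3LYP-D3(BJ)/def2-SVP, count from the complex of the two partners. This step's barrier is 5.4 kcal/mol and its reaction energy -57.0 kcal/mol. At the saddle point C4-C5 measures 2.33 Å (bond order 0.24) and N7-C9 measures 2.38 Å (bond order 0.22). There the two forming bonds have come 23% of their way on the mean; in its class, 273 steps computed alike, the median is 23% and eight of ten lie between 19% and 26%: this step lies inside that span. Up to a reaction energy of -56.0 kcal/mol, their median, these steps make up the more downhill half, with saddle points at a median of 22%; the other half at 25%: in this class the bonds have come less far at the saddle points of the more downhill steps; this step is of the more downhill half. Its class beside two others computed alike, in the order of their median reaction energies; each gives that median and the median of how far the bonds have come at the saddle points: this step's own class, 273 steps: -56.0 kcal/mol, 23%; 54 steps of the kind a ring closure of an alpha-diazoimine to a 1,2,3-triazole: -22.4 kcal/mol, 20%; 34 steps of the kind a Nazarov cyclisation: -2.8 kcal/mol, 45%. Within 4 points of the median of this step's class: there lie eight of ten or more of its steps, and so much a next step of the class has to allow for; less far the more downhill that next step is.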